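Let us start with what is on the board: `O=[C:4]=[C:5](Cl)Cl.Fc1ccccc1C[C:6]#[CH:1]>>O=[C:4]1[C:5](Cl)(Cl)[C:6](Cc2ccccc2F)=[CH:1]1`. On the left, C5 carries two chlorine atoms, C4 carries the oxygen, and these two carbons are joined by a double bond. In the alkyne partner, C1 carries hydrogen, and C6 carries a methylene group joined to a benzene ring, with fluorine on the ring carbon next to that attachment. Two bonds form, C5-C6 and C4-C1. C5-C4 is double on the left and single on the right, and C1-C6 is triple on the left and double on the right. The molecule on the right holds a four-membered ring.

The step drawn here, read from left to right, is a [2+2] cycloaddition of a ketene with an alkyne to a cyclobutenone.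

Now we want a height for this step, and one saddle point offers us several. Which energy do we quote? How far does the number move from one kind of energy to the next, and from one level to the next?

To fix our terms, energies are given in electronic energy at ωB97M-V/def2-TZVP//B3LYP-D3(BJ)/def2-SVP in the gas phase and a barrier is counted from the complex of the two partners, unless something else is named. On that convention the calculation finds a 19.1 kcal/mol barrier in electronic energy above the complex of the two partners at ωB97M-V/def2-TZVP//B3LYP-D3(BJ)/def2-SVP in the gas phase.

Let us walk through the kinds of energy. The same saddle point carries an 18.7 kcal/mol barrier in electronic energy with zero-point energy above the complex of the two partners at ωB97M-V/def2-TZVP//B3LYP-D3(BJ)/def2-SVP in the gas phase. The barrier, counted from the complex of the two partners, moves by 0.4 kcal/mol when electronic energy with zero-point energy takes the place of electronic energy at B3LYP-D3(BJ)/def2-SVP in the gas phase: the two values count as about the same.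

Enthalpy comes next, and we write down a 17.8 kcal/mol barrier in enthalpy above the complex of the two partners at ωB97M-V/def2-TZVP//B3LYP-D3(BJ)/def2-SVP in the gas phase. On the geometry's own level, the barrier, counted from the complex of the two partners, falls by 1.3 kcal/mol when enthalpy takes the place of electronic energy at B3LYP-D3(BJ)/def2-SVP in the gas phase.

The activation term that enters the rate constant is the gap between the saddle point and its starting minimum once the thermal and entropy terms are included. Our board now shows a 19.7 kcal/mol barrier in free energy (harmonic, 1 atm) above the complex of the two partners at ωB97M-V/def2-TZVP//B3LYP-D3(BJ)/def2-SVP in the gas phase. The barrier, counted from the complex of the two partners, moves by 0.6 kcal/mol when free energy (harmonic, 1 atm) takes the place of electronic energy at B3LYP-D3(BJ)/def2-SVP in the gas phase: the two values count as about the same.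

What of the low modes? Here we have a 19.5 kcal/mol barrier in free energy (low modes after Grimme, 1 atm) above the complex of the two partners at ωB97M-V/def2-TZVP//B3LYP-D3(BJ)/def2-SVP in the gas phase. The barrier, counted from the complex of the two partners, moves by 0.4 kcal/mol when free energy (low modes after Grimme, 1 atm) takes the place of electronic energy at B3LYP-D3(BJ)/def2-SVP in the gas phase: the two values count as about the same.

And the standard state? With the other standard state, the harmonic treatment gives a 19.7 kcal/mol barrier in free energy (harmonic, 1 M) above the complex of the two partners at ωB97M-V/def2-TZVP//B3LYP-D3(BJ)/def2-SVP in the gas phase. The low-mode treatment gives a 19.5 kcal/mol barrier in free energy (low modes after Grimme, 1 M) above the complex of the two partners at ωB97M-V/def2-TZVP//B3LYP-D3(BJ)/def2-SVP in the gas phase.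

Now we leave the geometries alone and change the level. With the saddle point and the minima on both sides kept as optimised at B3LYP-D3(BJ)/def2-SVP, the barrier in electronic energy above the complex of the two partners in the gas phase comes to 15.2 kcal/mol at B3LYP-D3(BJ)/def2-SVP, 12.9 kcal/mol at B3LYP/6-31G(d), 12.6 kcal/mol at B3LYP-D3(BJ)/6-31G(d), 19.2 kcal/mol at M06-2X/def2-TZVP and 19.1 kcal/mol at ωB97M-V/def2-TZVP.

Let us take the shifts against the geometry's own level one at a time. In electronic energy in the gas phase, the change from B3LYP-D3(BJ)/def2-SVP to B3LYP/6-31G(d)//B3LYP-D3(BJ)/def2-SVP lowers the barrier, counted from the complex of the two partners, by 2.3 kcal/mol. Next on the board, in electronic energy in the gas phase, the change from B3LYP-D3(BJ)/def2-SVP to B3LYP-D3(BJ)/6-31G(d)//B3LYP-D3(BJ)/def2-SVP lowers the barrier, counted from the complex of the two partners, by 2.6 kcal/mol. And for the last entry, in electronic energy in the gas phase, the change from B3LYP-D3(BJ)/def2-SVP to M06-2X/def2-TZVP//B3LYP-D3(BJ)/def2-SVP raises the barrier, counted from the complex of the two partners, by 4.0 kcal/mol.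

Where does the step lead? The geometry's own level gives a reaction energy that comes to -53.1 kcal/mol in electronic energy between the minima at the two ends of the path at B3LYP-D3(BJ)/def2-SVP in the gas phase. The step ends with a reaction energy that comes to -52.2 kcal/mol in electronic energy between the minima at the two ends of the path at ωB97M-V/def2-TZVP//B3LYP-D3(BJ)/def2-SVP in the gas phase.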